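`O=c1o[cH:7][cH:2][cH:8][cH:4]1.CC(C)(C)[C:6]#[CH:1]>>CC(C)(C)[C:6]1=[CH:1][C@H:4]2C(=O)O[C@@H:7]1[CH:2]=[CH:8]2`

`O=c1o[cH:7][cH:2][cH:8][cH:4]1.[CH:1]#[CH:6]>>O=C1O[C@H:7]2[CH:2]=[CH:8][C@@H:4]1[CH:1]=[CH:6]2`

The pair shown is made of two reactions of a single class: each time, from left to right as drawn, a Diels-Alder reaction of a 2-pyrone with an alkyne.

One swap separates the two: the tert-butyl group on C6 of the tert-butyl member is a hydrogen atom on C6 of the hydrogen member. Left-hand side: the pyrone `O=c1cccco1`, the same molecule in both members, plus an alkyne, `C#CC(C)(C)C` for the tert-butyl member and `C#C` for the hydrogen member. Right-hand side: one bridged bicyclic molecule each, `CC(C)(C)C1=C[C@@H]2C=C[C@H]1OC2=O` for the tert-butyl member and `O=C1O[C@H]2C=C[C@@H]1C=C2` for the hydrogen member.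

Both members have two new bonds on the right-hand side, C4-C1 and C7-C6. C4 and C7 are now bridgeheads, linked through C1 and C6, through C8 and C2, and through the carbonyl carbon and ring oxygen. No bond is gone outright. With alternating bonds drawn in the pyrone, C2-C7 drops to a single bond, C4-C8 drops to a single bond, and C8-C2 rises to a double bond. C1-C6 goes from triple to double.

The changed group sits directly on one of the reacting atoms. On the left-hand side, C6 is an alkyne carbon carrying it; on the right-hand side, C6 is an alkene carbon carrying it, bonded to bridgehead C7.

At neither level is a structure relaxed again: reactants and products stand as optimised at B3LYP-D3(BJ)/def2-SVP; neither the kind of energy nor the medium changes: each number is an electronic reaction energy in the gas phase; a difference of 1.0 kcal/mol or less is too close to call; above that, the lower reaction energy is the more negative or less positive one; for both members the reaction energy is taken between the separate, relaxed molecules of the two sides, right-hand side less left-hand side.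

Taken at M06-2X/def2-TZVP, the reaction energy is -34.3 kcal/mol in the tert-butyl member's case and -35.6 kcal/mol in the hydrogen member's; the hydrogen member's reaction energy is the lower of the two, by 1.3 kcal/mol.

For the reaction energy at ωB97M-V/def2-TZVP the calculation returns -38.9 kcal/mol for the tert-butyl member and -39.2 kcal/mol for the hydrogen member; neither is named as the lower, since 0.3 kcal/mol is too close to call.

The difference, the hydrogen member's reaction energy less the tert-butyl member's, is itself a reaction energy: that of a formal exchange, the hydrogen member's reaction run forwards and the tert-butyl member's run backwards.

The step from M06-2X/def2-TZVP to ωB97M-V/def2-TZVP changes the reaction energy of the tert-butyl member by -4.6 kcal/mol and that of the hydrogen member by -3.6 kcal/mol; with its sign, the difference is -1.3 kcal/mol before and -0.3 kcal/mol after the change, 1.0 kcal/mol apart.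

The count for this class covers 550 pairs built from 320 reactions: one reaction energy shifts by 4.8 kcal/mol and a pair's difference by 0.5 kcal/mol (median sizes); in eight pairs out of ten the difference changes by 0.8 kcal/mol at most; ranking is possible at M06-2X/def2-TZVP for 435 pairs: at ωB97M-V/def2-TZVP the ranking comes out the same in 402, opposite in none, too close to call in 33; this pair is one of the pairs counted for the class.

In the case of one more pair from this class, the difference at M06-2X/def2-TZVP is kept as the estimate at ωB97M-V/def2-TZVP, with 0.8 kcal/mol either way covering eight cases out of ten; the lower member stays the lower in 402 of 435 pairs that can be ranked; single reaction energies are shifted at least twice as much, 4.8 kcal/mol against 0.5 kcal/mol in the median; the 0.8 kcal/mol reflects how the differences scatter, not how accurate either level is.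

The rule, applied to this pair, misses by 1.0 kcal/mol, outside the 0.8 kcal/mol allowed; at M06-2X/def2-TZVP the lower reaction energy belongs to the hydrogen member; at ωB97M-V/def2-TZVP the call is too close.

How often such an estimate holds was counted on some computed cases of the class; for further cases it may hold less often.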